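Start from the drawing: `Fc1cccc([C:8]#[N+:2][S-:1])c1.C[C:7]#[C:3]Br>>C[c:7]1[c:8](-c2cccc(F)c2)[n:2][s:1][c:3]1Br`. On the left-hand molecule, C8 is triply bonded to N2 and carries the phenyl ring with its fluorine in the meta position. N2 has the formal positive charge, and S1, at the end of the chain, has the formal negative charge. On the alkyne, C7 bears the methyl group and C3 bears the bromine, so neither alkyne carbon has a hydrogen. Two new bonds are needed: C8-C7 forms and S1-C3 forms. That closes a five-membered ring of C7, C8, N2, S1 and C3, with the phenyl ring still on C8, the methyl group on C7 and the bromine on C3.

As drawn, from left to right, this step is a 1,3-dipolar cycloaddition of a nitrile sulfide to an alkyne.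

The saddle point and the minima on both sides were optimised at B3LYP-D3(BJ)/def2-SVP, in the gas phase. Each other level here is a single point on those geometries. Things to pin down: what does each of the other levels do to the barrier of this step? Does the basis set matter for this saddle point? Does the choice of functional? How large is the reaction energy at each level?

For these notes, barriers are counted from the separated molecules; unless something else is named they are given in electronic energy, in the gas phase, at B3LYP-D3(BJ)/def2-SVP.

Shifts come before barriers, one functional at a time. Opening with a change of basis set, in electronic energy in the gas phase, the change from B3LYP-D3(BJ)/def2-SVP to B3LYP-D3(BJ)/6-31G(d)//B3LYP-D3(BJ)/def2-SVP moves the barrier, counted from the separated molecules, by 0.0 kcal/mol, which counts as about the same. Next basis set: in electronic energy in the gas phase, the change from B3LYP-D3(BJ)/def2-SVP to B3LYP-D3(BJ)/def2-TZVP//B3LYP-D3(BJ)/def2-SVP raises the barrier, counted from the separated molecules, by 1.9 kcal/mol. Now the other functional: in electronic energy in the gas phase, the change from B3LYP-D3(BJ)/def2-SVP to M06-2X/6-31G(d)//B3LYP-D3(BJ)/def2-SVP raises the barrier, counted from the separated molecules, by 4.4 kcal/mol. With its second basis set, in electronic energy in the gas phase, the change from B3LYP-D3(BJ)/def2-SVP to M06-2X/def2-TZVP//B3LYP-D3(BJ)/def2-SVP raises the barrier, counted from the separated molecules, by 5.8 kcal/mol.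

Now the barriers themselves, level by level in that same order. In the calculation, the barrier in electronic energy above the separated molecules in the gas phase, always with the saddle point and the minima on both sides as optimised at B3LYP-D3(BJ)/def2-SVP, comes to 11.0 kcal/mol at B3LYP-D3(BJ)/def2-SVP, 11.0 kcal/mol at B3LYP-D3(BJ)/6-31G(d), 12.9 kcal/mol at B3LYP-D3(BJ)/def2-TZVP, 15.4 kcal/mol at M06-2X/6-31G(d) and 16.8 kcal/mol at M06-2X/def2-TZVP.

Last, the two ends of the step, product side against reactant side. The calculation opens with a reaction energy in electronic energy between the separate, relaxed molecules of the two sides at B3LYP-D3(BJ)/def2-SVP in the gas phase that comes to -80.3 kcal/mol. Next in line stands a reaction energy in electronic energy between the separate, relaxed molecules of the two sides at B3LYP-D3(BJ)/6-31G(d)//B3LYP-D3(BJ)/def2-SVP in the gas phase that comes to -81.8 kcal/mol. Then comes a reaction energy in electronic energy between the separate, relaxed molecules of the two sides at B3LYP-D3(BJ)/def2-TZVP//B3LYP-D3(BJ)/def2-SVP in the gas phase that comes to -78.5 kcal/mol. The other functional starts with a reaction energy in electronic energy between the separate, relaxed molecules of the two sides at M06-2X/6-31G(d)//B3LYP-D3(BJ)/def2-SVP in the gas phase that comes to -83.3 kcal/mol. The list closes with a reaction energy in electronic energy between the separate, relaxed molecules of the two sides at M06-2X/def2-TZVP//B3LYP-D3(BJ)/def2-SVP in the gas phase that comes to -80.5 kcal/mol.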